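`[Pd+:6](<-[P:5](c1ccccc1)(c1ccccc1)c1ccccc1)([c:1]1cc2c(cnn2c(c1Cc1ccccc1)O)C#N)<-[OH:2][B-:3](O)([c:4]1ccc(cc1)F)O`

Two aryl groups start this. The fused bicyclic aryl sits on Pd6 through C1, with a benzyl group on the neighbouring ring carbon. The fluorophenyl sits on B3 through C4. Here is the step: `[Pd+:6](<-[P:5](c1ccccc1)(c1ccccc1)c1ccccc1)([c:1]1cc2c(cnn2c(c1Cc1ccccc1)O)C#N)<-[OH:2][B-:3](O)([c:4]1ccc(cc1)F)O>>[Pd:6]([c:4]1ccc(F)cc1)([c:1]1c(c(O)n2ncc(c2c1)C#N)Cc1ccccc1)(<-[OH:2][B:3](O)O)<-[P:5](c1ccccc1)(c1ccccc1)c1ccccc1`

The drawing shows a transmetalation from boron to palladium. C4 leaves B3 for Pd6. Pd6 carries triphenylphosphine through P5. C4 already touches Pd6 at the start, though the drawing shows no bond between the two. I trace the ring of Pd6, O2, B3 and C4. O2 links the metal to boron, and B3 carries two hydroxy groups besides. Only this step of the coupling was computed, starting from the bound boronate. I keep to that one step. The neural network potential OrbMol v2 produced both energies and geometries.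

The forecaster saw a T-shaped cationic palladium centre carrying an anionic boronate, with C4 already leaning towards Pd6 in the site opposite P5. Much of the reorganisation seemed paid for, the forecaster reasoned, as the ring of Pd6, O2, B3 and C4 was preorganised and the step was mainly a slide of C4 from boron onto palladium. The fluorophenyl ring was expected to tilt and bridge metal and boron with its ipso electron density, while boron went from tetrahedral towards trigonal. O2 was expected to stay bound, its bond to Pd6 stretching opposite the strongly donating C1 and its bond to B3 tightening as neutral boric acid formed. An electron-rich boronate carbon meeting cationic palladium pointed to a modest barrier. The loss of gas-phase charge separation, on reaching a neutral diaryl palladium that held a weakly bound boric acid, promised a clearly downhill step. The saddle point was placed somewhat early to central, with the forming bond already well advanced at the start and the breaking bond only moderately stretched.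

Now the calculation. How far has the forming bond come? Pd6-C4 comes to 2.15 Å in the transition state, against 2.33 Å in the first minimum and 2.04 Å in the second minimum. The forecast of 2.20 Å for the forming bond at the saddle point proved 0.05 Å too long. And the breaking bond? In the first minimum C4-B3 is 1.65 Å, at the transition state 2.00 Å. For the breaking bond at the transition state the forecast was 1.85 Å, 0.15 Å too short. Where do the groups on the metal sit? At the saddle point the four atoms on Pd6 pair off, C4 across from P5 and O2 across from C1. The angle P5-Pd6-C4 is 174° at the transition state and 174° in the second minimum. What happens to O2? In the first minimum Pd6-O2 is 2.12 Å, at the transition state 2.15 Å. And boron? The total of the angles between the oxygens at B3 is 330° in the first minimum, 341° in the transition state and 360° in the second minimum. Pd6-C1 keeps the value 1.98 Å from start to end.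

Energies next. Gas-phase electronic energy is meant, counted from the starting form. I find a saddle point 11.3 kcal/mol above the start. One starting conformer lies behind the barrier. The guess for the barrier, 9.0 kcal/mol, turned out 2.3 kcal/mol too low. The potential was fitted to ωB97M-V in def2-TZVPD. Where does the end lie against the start? The second minimum sits 2.4 kcal/mol below the first. That leaves 13.7 kcal/mol for the reverse step. The guess for end minus start, -17.0 kcal/mol, turned out 14.6 kcal/mol too low.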